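`COC(=O)[C:9]([CH2:6][C@H:5](OC)[CH:8]=[CH2:3])=[CH2:1]`

How high is the barrier of this step, when one saddle point can carry several numbers?

The bond to make is C3-C1 and the bond to break is C5-C6, in this reaction: `COC(=O)[C:9]([CH2:6][C@H:5](OC)[CH:8]=[CH2:3])=[CH2:1]>>COC(=O)[C:9](=[CH2:6])[CH2:1][CH2:3]/[CH:8]=[CH:5]/OC`. Read the reactant atom by atom. C1 is a methylene end, doubly bonded to C9, and C9 carries the ester group. C9 is joined to C6, C6 to C5, which bears the methoxy group, and C5 to C8, which is doubly bonded to the methylene end C3. So C1, C9, C6, C5, C8 and C3 make an open chain with a double bond at each end. On the product side, C9-C1 drops to a single bond and C3-C8 drops to a single bond, while C6-C9 rises to a double bond and C8-C5 rises to a double bond.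

The step drawn here, read from left to right, is a Cope rearrangement.

At the saddle point the reacting atoms form a ring of six atoms, lying roughly as in the boat form of cyclohexane.

What is open, then? How high does that saddle point stand above the reactant? Which kind of energy and which zero does the number rest on? How far does it move with another level of theory, and how far with a solvent around the molecule?

For this answer, what follows is electronic energy at ωB97M-V/def2-TZVP on geometries from B3LYP-D3(BJ)/def2-SVP in the gas phase, with each barrier counted from the reactant at its lowest located minimum, wherever nothing else is named. The calculation arrives at a barrier of 43.5 kcal/mol in electronic energy above the reactant at its lowest located minimum at ωB97M-V/def2-TZVP//B3LYP-D3(BJ)/def2-SVP in the gas phase.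

Now the level of theory, with the geometries kept: on the geometries optimised at B3LYP-D3(BJ)/def2-SVP, the saddle point's and those of the minima on both sides, the barrier in electronic energy above the reactant at its lowest located minimum in the gas phase comes to 34.7 kcal/mol at B3LYP-D3(BJ)/def2-SVP, 40.8 kcal/mol at M06-2X/def2-TZVP, 37.3 kcal/mol at PBE0-D3(BJ)/def2-SVP, 37.2 kcal/mol at PBE0-D3(BJ)/def2-TZVP and 43.5 kcal/mol at ωB97M-V/def2-TZVP. Each of these values can also be read as a shift from the level that produced the geometries. Going from B3LYP-D3(BJ)/def2-SVP to M06-2X/def2-TZVP//B3LYP-D3(BJ)/def2-SVP, in electronic energy in the gas phase, raises the barrier, counted from the reactant at its lowest located minimum, by 6.1 kcal/mol. Next, going from B3LYP-D3(BJ)/def2-SVP to PBE0-D3(BJ)/def2-SVP//B3LYP-D3(BJ)/def2-SVP, in electronic energy in the gas phase, raises the barrier, counted from the reactant at its lowest located minimum, by 2.6 kcal/mol. In the same way, going from B3LYP-D3(BJ)/def2-SVP to PBE0-D3(BJ)/def2-TZVP//B3LYP-D3(BJ)/def2-SVP, in electronic energy in the gas phase, raises the barrier, counted from the reactant at its lowest located minimum, by 2.5 kcal/mol.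

The medium comes last. At B3LYP-D3(BJ)/def2-SVP, in electronic energy, a conductor-like polarizable continuum model of acetonitrile in place of the gas phase moves the barrier, counted from the reactant at its lowest located minimum, by 0.1 kcal/mol: the two values count as about the same. A second continuum treatment of the same solvent comes next: at B3LYP-D3(BJ)/def2-SVP, in electronic energy, the SMD (solvation model based on density) continuum model of acetonitrile in place of the gas phase moves the barrier, counted from the reactant at its lowest located minimum, by 0.6 kcal/mol: the two values count as about the same. With the other solvent, at B3LYP-D3(BJ)/def2-SVP, in electronic energy, a conductor-like polarizable continuum model of toluene in place of the gas phase moves the barrier, counted from the reactant at its lowest located minimum, by 0.0 kcal/mol: the two values count as about the same. Its second treatment reads alike in form: at B3LYP-D3(BJ)/def2-SVP, in electronic energy, the SMD (solvation model based on density) continuum model of toluene in place of the gas phase moves the barrier, counted from the reactant at its lowest located minimum, by 0.2 kcal/mol: the two values count as about the same.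

Where does the step lead? The step ends with a reaction energy that comes to -7.2 kcal/mol in electronic energy between the minima at the two ends of the path at B3LYP-D3(BJ)/def2-SVP in the gas phase. The path shows a reaction energy that comes to -5.9 kcal/mol in electronic energy between the minima at the two ends of the path at ωB97M-V/def2-TZVP//B3LYP-D3(BJ)/def2-SVP in the gas phase.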